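`C[C@H:1]1[CH2:5][C:9](c2ccccc2F)=[N:7]1`

A methyl group and a hydrogen sit on C1 of `C[C@H:1]1[CH2:5][C:9](c2ccccc2F)=[N:7]1`, and an ortho-fluorophenyl group sits on C9. C5 is a methylene that links C1 and C9. The ring holds four atoms: C1, C5, C9 and N7, with N7 joined to C1 by a single bond and to C9 by a double bond.

What stands on the other side of the arrow? The right-hand side is the open chain `C/[CH:1]=[N:7]\[C:9](c1ccccc1F)=[CH2:5]`.

Which bonds have to change between the two? C5-C1 breaks. C5-C9 rises to a double bond, N7-C1 rises to a double bond, and C9-N7 drops to a single bond. The methyl group stays on C1 and the ortho-fluorophenyl group stays on C9.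

The step drawn here, read from left to right, is a four-electron ring opening of a 1-azetine.

Where do the energies of this step come from? The saddle point and the minima on both sides were optimised at B3LYP-D3(BJ)/def2-SVP, and each other level is a single point on those geometries. The level is B3LYP-D3(BJ)/def2-SVP in the gas phase and the energies are given in electronic energy, unless something else is named; a barrier is counted from the reactant at its lowest located minimum.

That leaves the open questions. How high is the barrier of this saddle point, and how far does the number differ from level to level? How do the two ends of the step stand in energy at each level?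

What does the dispersion term do to the barrier? At B3LYP-D3(BJ)/def2-SVP, in electronic energy, the D3(BJ) dispersion term moves the barrier, counted from the reactant at its lowest located minimum, by 1.0 kcal/mol, which counts as about the same.

What does a change of basis set do, with the rest of the level kept? In electronic energy in the gas phase, the change from B3LYP-D3(BJ)/def2-SVP to B3LYP-D3(BJ)/6-31G(d)//B3LYP-D3(BJ)/def2-SVP moves the barrier, counted from the reactant at its lowest located minimum, by 0.4 kcal/mol, which counts as about the same.

Two further levels carry another functional and another basis set. In electronic energy in the gas phase, the change from B3LYP-D3(BJ)/def2-SVP to M06-2X/6-311+G(d,p)//B3LYP-D3(BJ)/def2-SVP raises the barrier, counted from the reactant at its lowest located minimum, by 3.2 kcal/mol. Next in the row, in electronic energy in the gas phase, the change from B3LYP-D3(BJ)/def2-SVP to M06-2X/6-31G(d)//B3LYP-D3(BJ)/def2-SVP raises the barrier, counted from the reactant at its lowest located minimum, by 4.5 kcal/mol.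

The last level keeps the basis set of the geometry's own level and carries another functional. In electronic energy in the gas phase, the change from B3LYP-D3(BJ)/def2-SVP to PBE0-D3(BJ)/def2-SVP//B3LYP-D3(BJ)/def2-SVP raises the barrier, counted from the reactant at its lowest located minimum, by 3.5 kcal/mol.

With the shifts told, how high is the barrier itself? In the calculation, the barrier in electronic energy above the reactant at its lowest located minimum in the gas phase, always with the saddle point and the minima on both sides as optimised at B3LYP-D3(BJ)/def2-SVP, comes to 39.0 kcal/mol at B3LYP-D3(BJ)/def2-SVP, 40.0 kcal/mol at B3LYP/def2-SVP, 39.4 kcal/mol at B3LYP-D3(BJ)/6-31G(d), 42.2 kcal/mol at M06-2X/6-311+G(d,p), 43.6 kcal/mol at M06-2X/6-31G(d) and 42.5 kcal/mol at PBE0-D3(BJ)/def2-SVP.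

What remains is the energy between the ring and the open chain, taken in the same order of levels. The step comes out with a reaction energy of -1.5 kcal/mol in electronic energy between the separate, relaxed molecules of the two sides at B3LYP-D3(BJ)/def2-SVP in the gas phase. Next in the row stands a reaction energy of -0.2 kcal/mol in electronic energy between the separate, relaxed molecules of the two sides at B3LYP/def2-SVP//B3LYP-D3(BJ)/def2-SVP in the gas phase. The change of basis set brings a reaction energy of -0.4 kcal/mol in electronic energy between the separate, relaxed molecules of the two sides at B3LYP-D3(BJ)/6-31G(d)//B3LYP-D3(BJ)/def2-SVP in the gas phase. The first of the two levels with another functional and another basis set yields a reaction energy of 1.5 kcal/mol in electronic energy between the separate, relaxed molecules of the two sides at M06-2X/6-311+G(d,p)//B3LYP-D3(BJ)/def2-SVP in the gas phase. The second of them yields a reaction energy of 2.7 kcal/mol in electronic energy between the separate, relaxed molecules of the two sides at M06-2X/6-31G(d)//B3LYP-D3(BJ)/def2-SVP in the gas phase. The last level of the row closes with a reaction energy of 3.8 kcal/mol in electronic energy between the separate, relaxed molecules of the two sides at PBE0-D3(BJ)/def2-SVP//B3LYP-D3(BJ)/def2-SVP in the gas phase.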